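`Br[C:5]([CH:8]=[CH2:1])=[CH2:2].C1CC1[CH:3]=[O:4]`

All seven members pair one diene, `[CH2:1]=[CH:8][C:5](=[CH2:2])Br`, with an aldehyde. In the diene, bromine sits on the inner carbon C5, whose neighbours are the terminal methylene carbon C2 and the inner carbon C8, and C8 in turn is bonded to the terminal methylene carbon C1. The aldehyde brings C3 and its oxygen O4, and C3 bears one hydrogen and the group that varies. Two bonds form, C2-C3 and C1-O4, and at the transition state the reacting atoms form a ring of six atoms. C5-C8 rises to a double bond, while C2-C5, C8-C1 and C3-O4 each drop to a single bond. For the cyclopropyl member the whole change reads `Br[C:5]([CH:8]=[CH2:1])=[CH2:2].C1CC1[CH:3]=[O:4]>>Br[C:5]1=[CH:8][CH2:1][O:4][C@@H:3](C2CC2)[CH2:2]1`. The drawn product is a six-membered ring holding one oxygen, with bromine still on C5 and the group on C3 bonded directly to the ring carbon beside the ring oxygen.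

The varied group therefore stands on a reacting atom in every member, and the atom it binds to C3 is always a carbon. What that carbon carries sorts the members. In the methyl, ethyl and isopropyl members, with the aldehydes `C[CH:3]=[O:4]`, `CC[CH:3]=[O:4]` and `CC(C)[CH:3]=[O:4]`, it carries only carbon and hydrogen: three hydrogens, then two, then one. In the cyclopropyl member, from `[O:4]=[CH:3]C1CC1`, it is a corner of a three-membered ring. The methoxymethyl member, from `COC[CH:3]=[O:4]`, has an ether oxygen on that carbon. The methoxycarbonyl member, from `COC(=O)[CH:3]=[O:4]`, places a second carbonyl directly on C3, and the trifluoromethyl member, from `[O:4]=[CH:3]C(F)(F)F`, has three fluorines on the carbon attached to C3.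

From these drawings alone a forecaster ranked the barriers. The forecaster reasoned that the barrier would depend mainly on how strongly the group on C3 would lower the empty orbital of the carbonyl and on how electrophilic C3 would become. The forecaster thought that size near C3 and conjugation in the starting aldehyde would work the other way. The forecaster expected that the trifluoromethyl member would have the lowest barrier, through a purely inductive pull on C3. The forecaster expected that the methoxycarbonyl member would come second, because the empty orbital would be shared between two carbonyls. The forecaster reasoned that the methoxymethyl group would withdraw weakly through its ether oxygen and would sit below the plain alkyl groups. The forecaster expected that donation and size would both raise the barrier among those alkyl groups, with methyl below ethyl and ethyl below isopropyl. The forecaster argued that the cyclopropyl group would conjugate with the carbonyl and stabilise the starting aldehyde, and that this stabilisation would be lost at the transition state. The forecaster expected that the cyclopropyl member would carry the highest barrier of the set.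

What follows is electronic energy at ωB97M-V/def2-TZVP on geometries from B3LYP-D3(BJ)/def2-SVP in the gas phase wherever nothing else is named, with each barrier counted from the separated molecules. Each member's transition state is the exo one; the endo paths are not compared here. The first quantity to ask about is the energy of the whole change, from the two starting molecules to the finished ring. In rising order of the reaction energy in electronic energy between the separate, relaxed molecules of the two sides at ωB97M-V/def2-TZVP//B3LYP-D3(BJ)/def2-SVP in the gas phase: the trifluoromethyl member, -36.6 kcal/mol; the methoxycarbonyl member, -33.7 kcal/mol; the methoxymethyl member, -30.5 kcal/mol; the isopropyl member, -28.5 kcal/mol, and the methyl member, -28.5 kcal/mol, and the ethyl member, -28.3 kcal/mol, about the same; the cyclopropyl member, -25.8 kcal/mol. Alongside these values stands the barrier of each member. Across the series the barrier in electronic energy above the separated molecules at ωB97M-V/def2-TZVP//B3LYP-D3(BJ)/def2-SVP in the gas phase goes up as the reaction energy in electronic energy between the separate, relaxed molecules of the two sides at ωB97M-V/def2-TZVP//B3LYP-D3(BJ)/def2-SVP in the gas phase goes up. A line through the 7 members gives the barrier in electronic energy above the separated molecules at ωB97M-V/def2-TZVP//B3LYP-D3(BJ)/def2-SVP in the gas phase a slope of 1.2 kcal/mol per kcal/mol against the reaction energy in electronic energy between the separate, relaxed molecules of the two sides at ωB97M-V/def2-TZVP//B3LYP-D3(BJ)/def2-SVP in the gas phase, with r squared 0.96 and a scatter of 0.8 kcal/mol. A test of that line leaves the trifluoromethyl member out. A line against the reaction energy in electronic energy between the separate, relaxed molecules of the two sides at ωB97M-V/def2-TZVP//B3LYP-D3(BJ)/def2-SVP in the gas phase that was fitted without the trifluoromethyl member puts the barrier in electronic energy above the separated molecules at ωB97M-V/def2-TZVP//B3LYP-D3(BJ)/def2-SVP in the gas phase of that member at 15.5 kcal/mol, which came out 1.9 kcal/mol too low.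

Now the barriers themselves. The blind forecast that the barriers would rise in the order the trifluoromethyl member, the methoxycarbonyl member, the methoxymethyl member, the methyl member, the ethyl member, the isopropyl member and the cyclopropyl member holds as far as the calculation tells them apart: in rising order of the barrier in electronic energy above the separated molecules at ωB97M-V/def2-TZVP//B3LYP-D3(BJ)/def2-SVP in the gas phase: the trifluoromethyl member, 17.4 kcal/mol; the methoxycarbonyl member, 18.5 kcal/mol; the methoxymethyl member, 24.5 kcal/mol; the isopropyl member, 26.6 kcal/mol, and the methyl member, 26.8 kcal/mol, and the ethyl member, 27.1 kcal/mol, about the same; the cyclopropyl member, 28.7 kcal/mol. Between them these barriers cover a range of 11.3 kcal/mol between the lowest and the highest value of the barrier in electronic energy above the separated molecules at ωB97M-V/def2-TZVP//B3LYP-D3(BJ)/def2-SVP in the gas phase in the series. Does the reaction energy go along with the barrier here?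

Among the seven members, in every pair that differs in both, the lower barrier in electronic energy above the separated molecules at ωB97M-V/def2-TZVP//B3LYP-D3(BJ)/def2-SVP in the gas phase goes with the lower reaction energy between the separate, relaxed molecules of the two sides.

The transition states come next. By bond order is meant the Wiberg bond order in the IAO basis, by charge the IAO charge, at B3LYP-D3(BJ)/def2-SVP. What is the C2-C3 distance at each transition state? In rising order of the length of C2-C3 at the transition state: the methoxymethyl member, 2.01 Å; the isopropyl member, 2.05 Å, and the trifluoromethyl member, 2.06 Å, and the cyclopropyl member, 2.07 Å, and the ethyl member, 2.07 Å, and the methyl member, 2.08 Å, about the same; the methoxycarbonyl member, 2.17 Å. Does that distance go along with the barrier?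

Among the seven members, in six of the eleven pairs that differ in both, the lower barrier in electronic energy above the separated molecules at ωB97M-V/def2-TZVP//B3LYP-D3(BJ)/def2-SVP in the gas phase goes with the longer C2-C3 distance at the transition state, in the other five with the shorter: the two do not go one way together; in seven further pairs the barrier differs though that distance does not.

For the other new bond the optimised structures have C1-O4 at 2.12 Å at the transition state of the trifluoromethyl member, C1-O4 at 2.10 Å at the transition state of the methoxymethyl member and C1-O4 at 1.98 Å at the transition state of the methoxycarbonyl member. The alkyl groups give C1-O4 at 2.02 Å at the transition state of the methyl member, C1-O4 at 2.03 Å at the transition state of the ethyl member and C1-O4 at 2.04 Å at the transition state of the isopropyl member. The remaining member stands at C1-O4 at 2.00 Å at the transition state of the cyclopropyl member. Does the C1-O4 distance go along with the barrier?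

Among the seven members, in ten of the fourteen pairs that differ in both, the lower barrier in electronic energy above the separated molecules at ωB97M-V/def2-TZVP//B3LYP-D3(BJ)/def2-SVP in the gas phase goes with the longer C1-O4 distance at the transition state, in the other four with the shorter: the two do not go one way together; in four further pairs the barrier differs though that distance does not.

Each transition state also has a position along the path. The transition state of the trifluoromethyl member is early, and the transition state of the methoxycarbonyl member is early. The transition state of the methoxymethyl member is early. The transition state of the methyl member is central, and the transition state of the ethyl member is central. The transition state of the isopropyl member is central, and the transition state of the cyclopropyl member is central. The three members with a position of their own also differ in how the two new bonds stand against each other. C2-C3 is further along than C1-O4 at the transition state of the trifluoromethyl member. At the transition state of the methoxycarbonyl member, C2-C3 and C1-O4 are about equally far along. At the transition state of the methoxymethyl member, C1-O4 is less advanced than C2-C3.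

The charges on the aldehyde atoms remain. In rising order of the charge on C3 at the transition state: the methoxycarbonyl member, 0.11 e, and the trifluoromethyl member, 0.11 e, about the same; the methoxymethyl member, 0.16 e, and the cyclopropyl member, 0.17 e, and the ethyl member, 0.17 e, and the isopropyl member, 0.17 e, and the methyl member, 0.18 e, about the same. The oxygen O4 carries -0.39 e on O4 at the transition state of the methoxycarbonyl member, -0.43 e on O4 at the transition state of the trifluoromethyl member and -0.46 e on O4 at the transition state of the methoxymethyl member.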